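What sits on the reacting atoms? In `COC[N:6]=[N+:4]=[N-:8].CC(C)/[CH:1]=[CH:5]/C>>COC[N:6]1[N:4]=[N:8][C@H:5](C)[C@H:1]1C(C)C` a methoxymethyl group stands on N6, an isopropyl group on C1 and a methyl group on C5. Two bonds must form, N6-C1 and N8-C5, and the product holds a ring of five atoms: N6, N4, N8, C5 and C1.

As drawn, from left to right, this step is a 1,3-dipolar cycloaddition of an azide to an alkene.

What could one say of the climb before any calculation? The forecaster reasoned that the methoxymethyl group would leave the azide about as reactive as a plain alkyl azide. It thought that an alkene with only alkyl groups would pair poorly with either frontier orbital of the azide. The forecaster expected the isopropyl group near the new bond to N6 to raise the barrier further. And what of the energy of the whole step? The forecaster argued that one carbon-carbon pi bond and one nitrogen-nitrogen pi bond would be traded for two carbon-nitrogen single bonds. It expected the weak nitrogen-nitrogen single bond of the ring to limit the driving force. Alkyl groups on the alkene carbons should reduce it slightly.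

A number means nothing until its terms are named: here the level is ωB97M-V/def2-TZVP//B3LYP-D3(BJ)/def2-SVP in the gas phase, energies are told in electronic energy and a barrier is measured from the separated molecules, save where something else is named. How high is the saddle point, then? The calculation gives a barrier of 20.8 kcal/mol in electronic energy above the separated molecules at ωB97M-V/def2-TZVP//B3LYP-D3(BJ)/def2-SVP in the gas phase. As for that height, the blind forecast of 24.0 kcal/mol for the barrier in electronic energy above the separated molecules at ωB97M-V/def2-TZVP//B3LYP-D3(BJ)/def2-SVP in the gas phase proved 3.2 kcal/mol too high.

Is that the barrier a chemist should quote? The first correction brings a barrier of 21.9 kcal/mol in electronic energy with zero-point energy above the separated molecules at ωB97M-V/def2-TZVP//B3LYP-D3(BJ)/def2-SVP in the gas phase. The enthalpy of activation is the heat content of the saddle point minus that of the separated molecules, with vibrational, rotational and translational energy counted. In those terms the climb comes to a barrier of 21.3 kcal/mol in enthalpy above the separated molecules at ωB97M-V/def2-TZVP//B3LYP-D3(BJ)/def2-SVP in the gas phase.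

What happens once free energy is asked for? The answer is a barrier of 35.0 kcal/mol in free energy (harmonic, 1 atm) above the separated molecules at ωB97M-V/def2-TZVP//B3LYP-D3(BJ)/def2-SVP in the gas phase. How much hangs on the treatment of the low modes? Their revised treatment yields a barrier of 35.7 kcal/mol in free energy (low modes after Grimme, 1 atm) above the separated molecules at ωB97M-V/def2-TZVP//B3LYP-D3(BJ)/def2-SVP in the gas phase. And which standard state is meant? The harmonic treatment now stands at a barrier of 33.1 kcal/mol in free energy (harmonic, 1 M) above the separated molecules at ωB97M-V/def2-TZVP//B3LYP-D3(BJ)/def2-SVP in the gas phase. The Grimme treatment stands at a barrier of 33.8 kcal/mol in free energy (low modes after Grimme, 1 M) above the separated molecules at ωB97M-V/def2-TZVP//B3LYP-D3(BJ)/def2-SVP in the gas phase.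

Where does the step lead? The path ends with a reaction energy that comes to -30.3 kcal/mol in electronic energy between the minima at the two ends of the path at ωB97M-V/def2-TZVP//B3LYP-D3(BJ)/def2-SVP in the gas phase. The geometry method reports a reaction energy that comes to -25.7 kcal/mol in electronic energy between the minima at the two ends of the path at B3LYP-D3(BJ)/def2-SVP in the gas phase. The relaxed molecules give a reaction energy that comes to -33.3 kcal/mol in electronic energy between the separate, relaxed molecules of the two sides at ωB97M-V/def2-TZVP//B3LYP-D3(BJ)/def2-SVP in the gas phase. The blind forecast of -25.0 kcal/mol for the reaction energy in electronic energy between the separate, relaxed molecules of the two sides at ωB97M-V/def2-TZVP//B3LYP-D3(BJ)/def2-SVP in the gas phase proved 8.3 kcal/mol too high.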